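At the transition state of this step, do the new bonds differ in length? The step as drawn is `c1c(c2scc(c2c(n1)N)-c1ccc(cc1)Oc1ccccc1)-c1cnn(c1)C[C:9]#[CH:1].C1CCC([N:8]=[N+:6]=[N-:5])CC1>>[n:5]1[n:6][n:8]([c:9](Cn2cc(cn2)-c2c3c(c(-c4ccc(Oc5ccccc5)cc4)cs3)c(nc2)N)[cH:1]1)C1CCCCC1`. In kind, the step is a cycloaddition of an azide to a terminal alkyne that gives the 1,5-triazole. In the substrate, C1 carries a hydrogen and C9 carries the methylene group tied to a nitrogen of the pyrazole ring. In the cyclohexyl azide, N8 bears the cyclohexyl ring, N6 is the central nitrogen and N5 the terminal one. C1-N5 forms between the hydrogen-bearing carbon and the terminal nitrogen; C9-N8 forms between the atoms that carry the substituents. Nothing is drawn as breaking: C1 and C9 stay bonded, as do N8, N6 and N5, and in the product these atoms make up the new triazole ring. Does the substituted pair differ from the other pair at the transition state? And how far have the bonds inside each partner changed there? The energies and geometries were obtained with the neural network potential OrbMol v2. The potential was fitted to ωB97M-V with def2-TZVPD. A small network trained on related steps at the potential's target DFT level corrected both geometries and energies.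

Throughout, GFN2-xTB provided the Wiberg bond orders and the charges. Turning to the optimised saddle point, C1-N5 at the transition state, 2.12 Å, and C9-N8, 2.13 Å, are about the same. The same structure has a C1-N5 bond order of 0.29 in the transition structure and a C9-N8 bond order of 0.25. Inside the partners, this one picture holds a C1-C9 bond order of 2.58, an N8-N6 bond order of 1.49 and an N6-N5 bond order of 2.05. The finished ring has a C1-N5 distance of 1.35 Å at the product end and a C9-N8 distance of 1.35 Å in the path's last minimum.

What does the step cost, and what does it give back? Counting starts at the two partners' complex, in gas-phase electronic energy. How high does the saddle point stand? The calculation gives an activation barrier of 23.1 kcal/mol. For the step as a whole, the computed result is an energy change of -71.0 kcal/mol between the two end minima. The barrier starts from one conformer and arrangement of the partners, and a lower one may exist.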